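`CC(C)(C)[C@H:9]([CH:8]=[CH2:1])[N+:4](C)(C)[O-:7]>>CC(C)(C)/[CH:9]=[CH:8]\[CH2:1][O:7][N:4](C)C`

`COC(OC)[C@H:9]([CH:8]=[CH2:1])[N+:4](C)(C)[O-:7]>>COC(OC)/[CH:9]=[CH:8]\[CH2:1][O:7][N:4](C)C`

Taken from left to right as drawn, each of the two reactions is a [2,3]-Meisenheimer rearrangement of an allylic amine oxide.

The two reactions differ in one group: the tert-butyl member has a tert-butyl group where the dimethoxymethyl member has a dimethoxymethyl group. On the left-hand side of each reaction stands an amine oxide. N4 bears two methyl groups, C9 and O7, with a formal positive charge on N4 and a formal negative charge on O7. C9 is a stereocentre that bears N4, the varied group and a vinyl group, which is made up of C8 and the methylene carbon C1. On the right-hand side of each reaction stands an uncharged molecule in which O7 links N4 to C1, and a chain runs from C1 through C8 to C9. In both reactions the right-hand side has the new bond C1-O7, and C9-N4 is lost. C8-C9 rises to a double bond, and C1-C8 drops to a single bond. The varied group sits directly on C9, an atom whose bonds change, on both sides. On the left-hand side it is attached to the carbon that bears N4. On the right-hand side it is attached to a carbon of the double bond, with C8 between C9 and C1.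

One definition serves both members: right-hand side less left-hand side, taken between the reactant and the product, each at its lowest located minimum; the reaction energies compared are electronic ones, for the gas phase; the four numbers rest on the structures optimised at B3LYP-D3(BJ)/def2-SVP; two reaction energies within 1.0 kcal/mol of each other are too close to call; otherwise the more negative one is named as the lower.

At B3LYP-D3(BJ)/def2-SVP the reaction energy of the tert-butyl member is -19.0 kcal/mol and that of the dimethoxymethyl member -16.1 kcal/mol; the two differ by 2.9 kcal/mol, with the tert-butyl member the lower.

The reaction energies at ωB97M-V/def2-TZVP are -15.7 kcal/mol (the tert-butyl member) and -12.2 kcal/mol (the dimethoxymethyl member): a difference of 3.5 kcal/mol, and the tert-butyl member lies lower.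

The difference, the dimethoxymethyl member's reaction energy less the tert-butyl member's, is itself a reaction energy: that of a formal exchange, the dimethoxymethyl member's reaction run forwards and the tert-butyl member's run backwards.

Putting ωB97M-V/def2-TZVP in place of B3LYP-D3(BJ)/def2-SVP shifts the tert-butyl member's reaction energy by +3.3 kcal/mol and the dimethoxymethyl member's by +3.9 kcal/mol: the difference goes from +2.9 kcal/mol to +3.5 kcal/mol, a change of 0.6 kcal/mol.

From 81 reactions of this class 128 pairs were formed and counted: the median shift of a reaction energy is 2.7 kcal/mol in size, the median change of a difference 0.7 kcal/mol; eight in ten differences change by 1.2 kcal/mol or less; a lower member is named at B3LYP-D3(BJ)/def2-SVP in 81 pairs; at ωB97M-V/def2-TZVP that member stays lower in 63, gives way in none, and the call is too close in 18; this pair was itself counted for the class.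

Looking ahead to the next pair of this class, take the difference as it stands at B3LYP-D3(BJ)/def2-SVP and use that value at ωB97M-V/def2-TZVP: eight pairs out of ten stay within 1.2 kcal/mol; the lower member stays the lower in 63 of 81 pairs that can be ranked; single reaction energies are shifted at least twice as much, 2.7 kcal/mol against 0.7 kcal/mol in the median; the accuracy of either level is not what these counts test.

The rule, applied to this pair, misses by 0.6 kcal/mol, within the 1.2 kcal/mol allowed; and the tert-butyl member keeps the lower reaction energy from B3LYP-D3(BJ)/def2-SVP to ωB97M-V/def2-TZVP.

How often such an estimate holds was counted on some computed cases of the class; for further cases it may hold less often.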